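The bonds that have to be made and broken are named by the atom labels of the step as drawn: `CC[c:6]1o[cH:9][cH:8][cH:7]1.N#C[C:5]#[C:2]C#N>>CC[C@:6]12O[C@H:9]([CH:8]=[CH:7]1)[C:2](C#N)=[C:5]2C#N`. The step drawn here, read from left to right, is a Diels-Alder reaction with an alkyne as the dienophile. On the left stand two molecules. One is an ethylfuran, a five-membered ring containing one oxygen, with its ethyl group on C6 and a hydrogen on C9; these two carbons are the ends of the four-carbon diene. The other is dicyanoacetylene, whose alkyne carbons C5 and C2 each bear one cyano group. On the right stands a single molecule, a bicyclic ether in which an oxygen bridges a six-membered carbon ring. Two bonds form, C6-C5 and C9-C2, and each joins one end of the diene to one alkyne carbon. The drawing marks no bond as lost outright; the changes elsewhere are changes of bond type. C6-C7 drops to a single bond, and C8-C9 drops to a single bond. C7-C8 rises to a double bond. C5-C2 drops from a triple to a double bond. In the product, C6 is a quaternary bridgehead carbon bearing the ethyl group, and C9 is a bridgehead carbon bearing the hydrogen. Both are drawn as stereocentres with defined configuration. Throughout this class two molecules become one; both reaction energies are differences between the separate, relaxed molecules of the two sides, product side less reactant side; everything here is at B3LYP-D3(BJ)/def2-SVP in the gas phase, the geometries and harmonic frequencies too. The electronic reaction energy of this step, -17.2 kcal/mol, becomes -14.6 kcal/mol with zero-point energy: the correction amounts to +2.6 kcal/mol. Every vibration keeps some energy even at absolute zero, its zero-point energy; one molecule made from two has more vibrations than the two had together. For the 22,029 computed steps of whatever class in which two molecules become one, the largest with 28 non-hydrogen atoms, the median correction is +4.5 kcal/mol, four in five from +3.4 kcal/mol to +5.6 kcal/mol; for a step whose class is not counted, that gives: electronic reaction energy plus 4.5 kcal/mol, margin 1.1 kcal/mol. That margin comes from the classes counted, most of them cycloadditions, and holds less often outside them. Among 121 counted steps of this class the median correction is +4.5 kcal/mol; +3.7 kcal/mol to +5.2 kcal/mol holds four in five; this step's own correction lies under that range. For a further step of the class: add 4.5 kcal/mol to its electronic reaction energy to obtain the one with zero-point energy; margin 0.8 kcal/mol, that range's farthest reach from its median; both margins are on the correction between the two kinds of energy, neither on the level's own error. For this step the coarser estimate is -12.7 kcal/mol, the computed value -14.6 kcal/mol: 1.9 kcal/mol away, outside the coarser rule's margin of 1.1 kcal/mol. With the class's median instead, -17.2 kcal/mol plus 4.5 kcal/mol makes -12.7 kcal/mol, 1.9 kcal/mol away from the computed -14.6 kcal/mol, outside the class's margin of 0.8 kcal/mol; of the two rules neither lands nearer.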